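What do the drawn structures say before any energy is known? The diene `[CH2:8]=[CH:5][CH:2]=[CH2:4]` carries only hydrogen on its four carbons, with methylene ends at C4 and C8. The other partner, `[CH2:9]=[CH:1]C(=O)C(F)(F)F`, has a ketone carbonyl group on C1, a trifluoromethyl group on that carbonyl carbon, and a bare methylene end at C9. Two new bonds close the product ring: C8-C9 forms and C4-C1 forms. C5-C2 rises to a double bond, while C8-C5, C2-C4 and C9-C1 drop to single bonds. The product `O=C([C@H:1]1[CH2:4][CH:2]=[CH:5][CH2:8][CH2:9]1)C(F)(F)F` is a six-membered ring with the ketone group on C1.

How high should the climb be? The forecaster reasoned that the carbonyl group pulls electron density from the alkene and that the trifluoromethyl group makes it a better acceptor still. It reasoned that this would narrow the orbital gap to the diene, so the barrier should lie below that of a plain alkene. For the reaction energy, the forecaster argued that two pi bonds are traded for two sigma bonds, which should release much energy. It thought that the lost conjugation of carbonyl and alkene would take a small part back.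

A barrier needs a convention before it means anything: unless something else is named, an energy here is an electronic energy at ωB97M-V/def2-TZVP on geometries from B3LYP-D3(BJ)/def2-SVP in the gas phase, and a barrier is counted from the separated molecules. On those terms the saddle point shows a barrier in electronic energy above the separated molecules at ωB97M-V/def2-TZVP//B3LYP-D3(BJ)/def2-SVP in the gas phase that comes to 12.1 kcal/mol. The blind forecast of 14.0 kcal/mol for the barrier in electronic energy above the separated molecules at ωB97M-V/def2-TZVP//B3LYP-D3(BJ)/def2-SVP in the gas phase was 1.9 kcal/mol too high, which counts as a hit. Regarding the whole step from one side to the other, the blind forecast of -40.0 kcal/mol for the reaction energy in electronic energy between the separate, relaxed molecules of the two sides at ωB97M-V/def2-TZVP//B3LYP-D3(BJ)/def2-SVP in the gas phase was 6.5 kcal/mol too high.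

Which kind of energy is meant? Zero-point energy is the vibrational energy that a molecule keeps even in its lowest vibrational state. With it included, the same saddle point has a barrier in electronic energy with zero-point energy above the separated molecules at ωB97M-V/def2-TZVP//B3LYP-D3(BJ)/def2-SVP in the gas phase that comes to 14.3 kcal/mol. The next kind is enthalpy, with a barrier in enthalpy above the separated molecules at ωB97M-V/def2-TZVP//B3LYP-D3(BJ)/def2-SVP in the gas phase that comes to 13.2 kcal/mol. Then comes free energy, where the calculation finds a barrier in free energy (harmonic, 1 atm) above the separated molecules at ωB97M-V/def2-TZVP//B3LYP-D3(BJ)/def2-SVP in the gas phase that comes to 27.5 kcal/mol. How are the low modes treated, and at which standard state? With both settings changed, the result is a barrier in free energy (low modes after Grimme, 1 M) above the separated molecules at ωB97M-V/def2-TZVP//B3LYP-D3(BJ)/def2-SVP in the gas phase that comes to 25.9 kcal/mol.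

From where is the count taken? The two partners can first form a complex, and from that zero the computed value is a barrier in electronic energy above the complex of the two partners at ωB97M-V/def2-TZVP//B3LYP-D3(BJ)/def2-SVP in the gas phase that comes to 13.6 kcal/mol.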